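What the forecaster could see: the structures, the bonds that change, the level, the medium and what was asked. What it could not see: any number from the calculation.

The step as drawn is `CCC(=O)[C:3]1=[C:7](c2ccccc2)[O:4][C:6](=[O:5])[C:8]1=[O:9]>>CCC(=O)[C:3]([C:7](c1ccccc1)=[O:4])=[C:8]=[O:9].[C-:6]#[O+:5]`. As drawn, from left to right, this step is a loss of carbon monoxide from a furan-2,3-dione to an alpha-oxoketene.

Reading the left side, the ring has five atoms: C3, C7, O4, C6 and C8. C6 bears O5 and C8 bears O9, both as carbonyl oxygens. C7 carries the phenyl group and C3 carries the propanoyl group. Two bonds break, O4-C6 and C6-C8, so C6 leaves with O5 as carbon monoxide. Among the atoms left behind, O4-C7 rises to a double bond, C3-C7 drops to a single bond and C8-C3 rises to a double bond, while in the departing pair C6-O5 rises to a triple bond.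

The forecaster reasoned that C6-C8 links two adjacent carbonyl carbons and would be inherently weak. It argued that O9 would already pull C8 toward sp character. The forecaster expected that bond to stretch first and furthest. It reasoned that O4-C6 would gain strength from lone-pair donation by oxygen, and that it would stretch only moderately. The forecaster expected the two acyl groups on C3 in the product to spread the developing electron density and to lower the barrier. It also expected the phenyl group on C7 to stabilise the forming carbonyl. The forecaster pictured one bond mostly gone and the other only partly loosened. It concluded that the transition state would sit midway along the path.

Now the geometry, one ring bond at a time. Along O4-C6, the calculation runs from an O4-C6 distance of 1.38 Å at the reactant end of the path to an O4-C6 distance of 2.09 Å at the transition state. The forecast of 1.75 Å for O4-C6 came out 0.34 Å too short.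

C6-C8 is next. The computed path has a C6-C8 distance of 1.54 Å at the reactant end of the path and then a C6-C8 distance of 2.09 Å at the transition state. The forecast of 2.05 Å for C6-C8 came out 0.04 Å too short, which counts as a hit.

What does it cost to reach that structure, and where does the step end up? The level is ωB97M-V/def2-TZVP//B3LYP-D3(BJ)/def2-SVP in the gas phase and the energies are given in enthalpy, unless something else is named; a barrier is counted from the reactant at its lowest located minimum. The two sides of the step are separated by a reaction energy in enthalpy between the separate, relaxed molecules of the two sides at ωB97M-V/def2-TZVP//B3LYP-D3(BJ)/def2-SVP in the gas phase that comes to 8.3 kcal/mol.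

Now the barrier. The barrier in enthalpy above the reactant at its lowest located minimum in the gas phase, always with the saddle point and the minima on both sides as optimised at B3LYP-D3(BJ)/def2-SVP, comes to 31.5 kcal/mol at B3LYP-D3(BJ)/def2-SVP, 31.1 kcal/mol at B3LYP/6-31G(d), 31.5 kcal/mol at M06-2X/6-31G(d), 29.4 kcal/mol at ωB97X-D/6-311+G(d,p) and 27.5 kcal/mol at ωB97M-V/def2-TZVP. The blind forecast of 28.0 kcal/mol for the barrier in enthalpy above the reactant at its lowest located minimum at ωB97M-V/def2-TZVP//B3LYP-D3(BJ)/def2-SVP in the gas phase came out 0.5 kcal/mol too high, which counts as a hit.

Back to the structure at the top of the climb, this time through its electrons. The charges are IAO charges and the bond orders are of Wiberg's kind, in the IAO basis, at B3LYP-D3(BJ)/def2-SVP. The two breaking bonds come first. The bond order of O4-C6 at the transition state, 0.22, is smaller than that of C6-C8, 0.35, and at the transition state, O4-C6 is further along than C6-C8. The forecast that C6-C8 would stretch first and furthest does not hold.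

Then the bonds around them. The calculation has a bond order of 1.63 for O4-C7 at the transition state and a bond order of 1.10 for C3-C7. On the carbon that keeps O9, the same structure shows a bond order of 1.42 for C8-C3 and a bond order of 1.95 for C8-O9. The departing pair of atoms has a bond order of 2.41 for C6-O5.

How is the charge shared out? Each atom is best read at both points. The leaving carbon has 0.47 e on C6 at the reactant end of the path and 0.27 e on C6 at the transition state. The ring oxygen has -0.30 e on O4 at the reactant end of the path and -0.39 e on O4 at the transition state. The carbon bearing O9 has 0.29 e on C8 at the reactant end of the path and 0.42 e on C8 at the transition state.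

Last, the shape of the path. The path runs in one stage, with a synchronicity of 0.88 at the transition state. And how far have the two breaking bonds come? O4-C6 stands at 77% of its change in bond order at the transition state, and C6-C8 stands at 60% of its change in bond order. On average the two breaking bonds stand at 69% of their change in bond order. The blind forecast that the transition state would be central does not hold: the saddle point is late.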